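`CCC(=O)/[CH:4]=[S+:3]/[O-:7].COC(=O)C[C:6]#[CH:9]`

Two bonds have to be made, C4-C9 and O7-C6, and I read them off the drawing: `CCC(=O)/[CH:4]=[S+:3]/[O-:7].COC(=O)C[C:6]#[CH:9]>>CCC(=O)[C@@H:4]1[S:3][O:7][C:6](CC(=O)OC)=[CH:9]1`. As drawn, from left to right, this step is a 1,3-dipolar cycloaddition of a sulfine (a thiocarbonyl oxide) to an alkyne. This sulfine has two forms, and this step starts from the one with the larger group on carbon across from the oxygen; its barrier and reaction energy count from that form alone. Partner A is `CCC(=O)/[CH:4]=[S+:3]/[O-:7]`, which bears S3, C4 and O7, and partner B is `[CH:9]#[C:6]CC(=O)OC`, which bears C6 and C9.

I list what else changes in the drawing. No bond has to break outright. C4-S3 drops to a single bond. C9-C6 goes from triple to double. Now the neighbours. C4 carries one hydrogen and a ketone carbonyl that bears an ethyl group. C9 is the alkyne end and carries one hydrogen. C6 carries a methylene group, and that methylene leads on to a methyl ester. S3 has a formal plus charge and O7 a formal minus charge. In the product both charges are gone, and sulfur and oxygen are bonded to each other in a ring of five atoms. That leaves me with open questions. How long are the new bonds at the saddle point? How far has each one come? What has become of the old bonds? Where does the transition state lie between the two ends? How high is the climb, and where does the step end?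

I take the geometry now. The optimised saddle point has C4-C9 at 2.13 Å and O7-C6 at 2.22 Å at the transition state, with the reacting atoms in a ring of five. It has a single imaginary frequency of 461i cm-1. I turn to the product, and the path ends with C4-C9 at 1.51 Å at the product end of the path and O7-C6 at 1.36 Å.

I need a measure for each bond. Bond orders are Wiberg bond orders in the IAO basis, at B3LYP-D3(BJ)/def2-SVP. How far has each new bond come? C4-C9 has covered 38% of the way to its product bond order at the transition state, and O7-C6 has covered 25% of the way to its product bond order. On average the two forming bonds stand at 32% of their change in bond order. The old bonds stand at a C4-S3 bond order of 1.29, a C9-C6 bond order of 2.46 and an S3-O7 bond order of 1.17. I place the saddle point on the path: the transition state is early. As for the course of the change, along the path the bonds change in one stage.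

Now the energies. What follows is electronic energy at ωB97M-V/def2-TZVP on geometries from B3LYP-D3(BJ)/def2-SVP in the gas phase, with each barrier counted from the complex of the two partners, wherever nothing else is named. How high is the climb? The calculation gives a barrier of 27.5 kcal/mol above the complex of the two partners, in electronic energy at ωB97M-V/def2-TZVP//B3LYP-D3(BJ)/def2-SVP in the gas phase. What does it cost to bend each partner into shape? The electronic distortion energy of partner A at B3LYP-D3(BJ)/def2-SVP in the gas phase, 15.7 kcal/mol, is larger than that of partner B, 9.5 kcal/mol. Between the bent partners I find an electronic interaction energy of -16.4 kcal/mol between the two distorted partners at the transition state at B3LYP-D3(BJ)/def2-SVP in the gas phase. Which pair of frontier orbitals lies closer across the two partners? The gap from the HOMO of partner B to the LUMO of partner A at B3LYP-D3(BJ)/def2-SVP, 4.1 eV, is smaller than the gap from the HOMO of partner A to the LUMO of partner B at B3LYP-D3(BJ)/def2-SVP, 7.4 eV. Where does the step end? It ends at a reaction energy of -48.0 kcal/mol between the minima at the two ends of the path, in electronic energy at ωB97M-V/def2-TZVP//B3LYP-D3(BJ)/def2-SVP in the gas phase.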